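`CC(C)(C)[C:5](=[CH2:6])[CH2:2][O:1][S@@:3](C)=O>>CC(C)(C)[C:5]([CH2:6][S@:3](C)(=O)=[O:1])=[CH2:2]`

`C[Si](C)(C)[C:5](=[CH2:6])[CH2:2][O:1][S@@:3](C)=O>>C[Si](C)(C)[C:5]([CH2:6][S@:3](C)(=O)=[O:1])=[CH2:2]`

As drawn, from left to right, either reaction is a [2,3] rearrangement of an allyl sulfinate to an allyl sulfone.

Both reactions share one core. The reactant is an allyl unit of three carbons: C6 is a methylene end, doubly bonded to the middle carbon C5, and C5 is singly bonded to the methylene C2. C2 carries O1, O1 is bonded to S3, and S3 holds a methyl group and a doubly bonded oxygen. In both members C6-S3 forms and C2-O1 breaks, in the same step. C5-C2 rises to a double bond, C6-C5 drops to a single bond, and O1-S3 rises to a double bond. At the transition state, C2, O1, S3, C6 and C5 form a ring of five atoms. The one group that changes is the group on C5: a tert-butyl group in the tert-butyl member, a trimethylsilyl group in the trimethylsilyl member. C5 is inside that ring and, as drawn, forms and breaks no bond itself; it stands directly next to C6 and C2, the carbons that do. Each product has S3 on C6, with the methyl group and two doubly bonded oxygens on S3. C2 is now the methylene end, doubly bonded to C5, and C5 still carries its group.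

Which barrier is the lower is said only for gaps over 1.0 kcal/mol; the barriers are given at B3LYP-D3(BJ)/def2-SVP, in the gas phase, all of them; one set of geometries, from B3LYP-D3(BJ)/def2-SVP, serves both kinds of energy, and the harmonic frequencies come from there too; a barrier means, for both members, the height above the reactant at its lowest located minimum; 298.15 K and 1 atm, ideal gas, are the conditions of the free energies.

In electronic energy the barrier is 35.3 kcal/mol for the tert-butyl member and 33.7 kcal/mol for the trimethylsilyl member; the gap is 1.6 kcal/mol, and the lower barrier is the trimethylsilyl member's.

The tert-butyl member's barrier stands at 35.1 kcal/mol and the trimethylsilyl member's at 33.5 kcal/mol in free energy; the gap is 1.6 kcal/mol, and the lower barrier is the trimethylsilyl member's.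

The change from electronic energy to free energy moves the tert-butyl member's barrier by -0.2 kcal/mol and the trimethylsilyl member's by -0.2 kcal/mol: taken as the trimethylsilyl member's barrier less the tert-butyl member's, the gap is -1.6 kcal/mol before the change and after, the same to the tenth.

Over 97 counted pairs, made of 65 reactions of this class, the median size of a barrier's move is 0.5 kcal/mol, that of a gap's move 0.7 kcal/mol; 1.4 kcal/mol or less is the move of eight gaps in ten; where the gap is called in electronic energy, in 66 pairs, the order holds in free energy in 44, turns in none and is too close to call in 22; this pair is one of those counted.

With a further pair of the class in view, the gap in free energy is estimated as the gap in electronic energy, plus or minus 1.4 kcal/mol in eight cases of ten; a barrier by itself moves by 0.5 kcal/mol in the median, no further than a gap (0.7 kcal/mol); the 1.4 kcal/mol comes from the spread of the gaps' moves and says nothing of the error of the harmonic treatment.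

For this pair the gap's move is 0.0 kcal/mol: within the 1.4 kcal/mol that covers eight cases of ten; and the order stands: the lower barrier is the trimethylsilyl member's in electronic energy and in free energy.

How often such an estimate holds was counted on some computed cases of the class; for further cases it may hold less often.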